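Start with what is drawn in `[H]/N=[C:2](/[N:6]=[C:3](C)C)[O:9]C`. C2 carries three groups: an imine nitrogen with its hydrogen, the methoxy oxygen O9, and the bridging nitrogen N6. N6 is doubly bonded to C3, and C3 bears two methyl groups. The methoxy group thus sits on one carbon of a carbon-nitrogen-carbon chain, and the other end of that chain is an isopropylidene carbon.

In the product `C[O:9][C:3](C)(C)[N:6]=[C:2]=N` the methoxy group has changed places. C3-O9 forms, and C2-O9 breaks. C3 now holds four single bonds, to two methyl groups, O9 and N6: C3-N6 drops to a single bond. C2 is left with two nitrogen neighbours and a double bond to each: C2-N6 rises to a double bond. Written out whole, the step is `[H]/N=[C:2](/[N:6]=[C:3](C)C)[O:9]C>>C[O:9][C:3](C)(C)[N:6]=[C:2]=N`.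

O9 has to leave C2 and reach C3 across N6. At the saddle point the reacting atoms C2, N6, C3 and O9 form a ring of four atoms. The saddle point and the minima on both sides were optimised at B3LYP-D3(BJ)/def2-SVP; the other levels are single points on those structures.

What does a methoxy shift through such a ring cost? And how does the answer depend on the level that is asked? A word on conventions comes ahead of any energy: barriers are counted from the minimum at the reactant end of the path; unless something else is named they are given in electronic energy, in the gas phase, at B3LYP-D3(BJ)/def2-SVP.

For the climb to the saddle point, the barrier in electronic energy above the minimum at the reactant end of the path in the gas phase, always with the saddle point and the minima on both sides as optimised at B3LYP-D3(BJ)/def2-SVP, comes to 48.6 kcal/mol at B3LYP-D3(BJ)/def2-SVP, 49.7 kcal/mol at B3LYP/def2-SVP, 53.2 kcal/mol at M06-2X/def2-TZVP and 50.4 kcal/mol at ωB97M-V/def2-TZVP.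

Where does the product end of the path lie? At the geometry's own level the calculation finds a reaction energy in electronic energy between the minima at the two ends of the path at B3LYP-D3(BJ)/def2-SVP in the gas phase that comes to 4.1 kcal/mol. The same functional without the dispersion correction, taken as a single point, yields a reaction energy in electronic energy between the minima at the two ends of the path at B3LYP/def2-SVP//B3LYP-D3(BJ)/def2-SVP in the gas phase that comes to 5.0 kcal/mol. Next comes a reaction energy in electronic energy between the minima at the two ends of the path at M06-2X/def2-TZVP//B3LYP-D3(BJ)/def2-SVP in the gas phase that comes to 2.9 kcal/mol. The last level in the series has a reaction energy in electronic energy between the minima at the two ends of the path at ωB97M-V/def2-TZVP//B3LYP-D3(BJ)/def2-SVP in the gas phase that comes to 4.6 kcal/mol.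

Now the shifts in the barrier, taken in the same order of levels. Set against B3LYP-D3(BJ)/def2-SVP, B3LYP/def2-SVP//B3LYP-D3(BJ)/def2-SVP raises the barrier, counted from the minimum at the reactant end of the path, by 1.1 kcal/mol, both in electronic energy in the gas phase. Set against B3LYP-D3(BJ)/def2-SVP, M06-2X/def2-TZVP//B3LYP-D3(BJ)/def2-SVP raises the barrier, counted from the minimum at the reactant end of the path, by 4.6 kcal/mol, both in electronic energy in the gas phase. Set against B3LYP-D3(BJ)/def2-SVP, ωB97M-V/def2-TZVP//B3LYP-D3(BJ)/def2-SVP raises the barrier, counted from the minimum at the reactant end of the path, by 1.8 kcal/mol, both in electronic energy in the gas phase.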